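In `FC(F)(F)/[CH:1]=[CH:9]/CCC/[CH:3]=[CH:4]/[C:2](Cl)=[CH2:5]>>FC(F)(F)[C@H:1]1[CH2:5][C:2](Cl)=[CH:4][C@H:3]2CCC[C@@H:9]21`, a trifluoromethyl group sits on C1 and a chlorine atom on C2, and three methylene groups link C9 to C3. C1-C9 is a double bond, and C4-C3 and C5-C2 are the double bonds on either side of C2-C4. As drawn, from left to right, this step is an intramolecular Diels-Alder reaction. C5-C1 and C3-C9 are the new bonds. C1-C9, C4-C3 and C5-C2 each drop to a single bond, and C2-C4 rises to a double bond. The product has a six-membered ring of C1, C5, C2, C4, C3 and C9, and the three methylene groups close a five-membered ring through C3 and C9. The saddle point of the step has a trans ring fusion. It and the minima on both sides were optimised at B3LYP-D3(BJ)/def2-SVP, and every other level named below is a single point on those geometries. How high is the barrier, what reaction energy comes with it, and how far do these numbers differ from level to level? Here the level is B3LYP-D3(BJ)/def2-SVP in the gas phase, energies are told in electronic energy and a barrier is measured from the reactant at its lowest located minimum, save where something else is named. The calculation finds a 22.1 kcal/mol barrier at B3LYP-D3(BJ)/def2-SVP in the gas phase, in electronic energy, above the reactant at its lowest located minimum. From reactant to product, the step has a -35.6 kcal/mol reaction energy at B3LYP-D3(BJ)/def2-SVP in the gas phase, in electronic energy, between the reactant and the product, each at its lowest located minimum.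

What does another basis set give with the same functional? On those geometries, the step has a 21.2 kcal/mol barrier at B3LYP-D3(BJ)/6-31G(d)//B3LYP-D3(BJ)/def2-SVP in the gas phase, in electronic energy, above the reactant at its lowest located minimum. Beside it stands a -36.4 kcal/mol reaction energy at B3LYP-D3(BJ)/6-31G(d)//B3LYP-D3(BJ)/def2-SVP in the gas phase, in electronic energy, between the reactant and the product, each at its lowest located minimum. In electronic energy in the gas phase, the change from B3LYP-D3(BJ)/def2-SVP to B3LYP-D3(BJ)/6-31G(d)//B3LYP-D3(BJ)/def2-SVP moves the barrier, counted from the reactant at its lowest located minimum, by 0.9 kcal/mol: the two values count as about the same.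

The next functional brings a 25.9 kcal/mol barrier at M06-2X/def2-TZVP//B3LYP-D3(BJ)/def2-SVP in the gas phase, in electronic energy, above the reactant at its lowest located minimum. For the step as a whole, it yields a -37.1 kcal/mol reaction energy at M06-2X/def2-TZVP//B3LYP-D3(BJ)/def2-SVP in the gas phase, in electronic energy, between the reactant and the product, each at its lowest located minimum. In electronic energy in the gas phase, the change from B3LYP-D3(BJ)/def2-SVP to M06-2X/def2-TZVP//B3LYP-D3(BJ)/def2-SVP raises the barrier, counted from the reactant at its lowest located minimum, by 3.8 kcal/mol.

Another functional on the same basis set brings a 26.3 kcal/mol barrier at ωB97M-V/def2-TZVP//B3LYP-D3(BJ)/def2-SVP in the gas phase, in electronic energy, above the reactant at its lowest located minimum. The product then stands at a -39.7 kcal/mol reaction energy at ωB97M-V/def2-TZVP//B3LYP-D3(BJ)/def2-SVP in the gas phase, in electronic energy, between the reactant and the product, each at its lowest located minimum. In electronic energy in the gas phase, the change from B3LYP-D3(BJ)/def2-SVP to ωB97M-V/def2-TZVP//B3LYP-D3(BJ)/def2-SVP raises the barrier, counted from the reactant at its lowest located minimum, by 4.2 kcal/mol.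

The last functional appears with two basis sets. The first of them comes to a 25.1 kcal/mol barrier at ωB97X-D/def2-SVP//B3LYP-D3(BJ)/def2-SVP in the gas phase, in electronic energy, above the reactant at its lowest located minimum. On the same geometries, the step has a -45.0 kcal/mol reaction energy at ωB97X-D/def2-SVP//B3LYP-D3(BJ)/def2-SVP in the gas phase, in electronic energy, between the reactant and the product, each at its lowest located minimum. In electronic energy in the gas phase, the change from B3LYP-D3(BJ)/def2-SVP to ωB97X-D/def2-SVP//B3LYP-D3(BJ)/def2-SVP raises the barrier, counted from the reactant at its lowest located minimum, by 3.0 kcal/mol. The second basis set comes to a 28.0 kcal/mol barrier at ωB97X-D/def2-TZVP//B3LYP-D3(BJ)/def2-SVP in the gas phase, in electronic energy, above the reactant at its lowest located minimum. On those geometries, the step has a -38.9 kcal/mol reaction energy at ωB97X-D/def2-TZVP//B3LYP-D3(BJ)/def2-SVP in the gas phase, in electronic energy, between the reactant and the product, each at its lowest located minimum. In electronic energy in the gas phase, the change from B3LYP-D3(BJ)/def2-SVP to ωB97X-D/def2-TZVP//B3LYP-D3(BJ)/def2-SVP raises the barrier, counted from the reactant at its lowest located minimum, by 5.9 kcal/mol.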